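A: The forecaster saw this and nothing more: `C(N)c1ccc(cc1)C1=C(N2[C@@H]([C@@H]([C@@H](O)C)C2=O)C1)[C@@:3]([NH2+:2]CCC)(OC)[O-:5].c1ccc[c:4]([nH:6]1)=[O:7]>>[NH:2]([C@:3](C1=C(C[C@H]2N1C(=O)[C@@H]2[C@@H](O)C)c1ccc(CN)cc1)(OC)[OH:5])CCC.[OH:7][c:4]1cccc[n:6]1`. The forecaster thought at once of the pyridone as a shuttle with two working ends.

B: What kind of step is this, as drawn?

A: What happens here is a proton relay via 2-pyridone which converts a zwitterionic tetrahedral adduct into the neutral one.

B: And what can be read off the structures before any reasoning begins?

A: In the substrate, C3 carries O5 with a negative formal charge, N2 with a positive one, a methoxy group and a ring carbon of the fused bicycle. In the pyridone, H6 sits on N6 and O7 is the carbonyl oxygen on C4. Two bonds form, O5-H6 and H2-O7. Two break, N2-H2 and N6-H6.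

B: How did the forecaster reason toward a barrier?

A: The forecaster argued that an alkoxide and an ammonium on one carbon should be very unfavourable in the gas phase. It expected neutralising them to release a lot of energy. The forecaster judged the alkoxide a far stronger base than the pyridone anion. The barrier should be mostly the cost of compressing the ring of contacts and of moving the protons.

B: Which proton did it picture moving first?

A: The forecaster reasoned that the alkoxide should pull H6 first. It argued that the hydrogen on the ring nitrogen should be more acidic than the alkoxide's conjugate acid. At the saddle point H6 should sit mostly on O5, with O5-H6 only slightly stretched beyond a normal hydroxyl bond. Charge on the pyridone ring should then make O7 basic enough to pull H2 from the ammonium. The forecaster expected N2-H2 to be clearly lengthened, with H2 moving toward O7.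

B: Then let us turn to the calculation. What stands behind its numbers?

A: Structures and energies come from a neural network potential named OrbMol v2. Counting starts at the minimum at the start of the path, in gas-phase electronic energy; in that minimum the molecules form a single complex.

B: How high is the barrier?

A: The calculation yields a 5.0 kcal/mol barrier. The blind guess of 2.5 kcal/mol for the barrier lay 2.5 kcal/mol too low. A single conformer and arrangement of the partners was followed, and a lower one is not ruled out.

B: And how do the two minima compare?

A: The step comes out with a reaction energy of -3.4 kcal/mol, from start to end of the path, with the products together as one complex.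

B: Now the bonds. What do the two sides of the step show?

A: The reactant side has N2-H2 of length 1.03 Å at the path's start and N6-H6 at 1.05 Å at the path's start. The product side has O5-H6 measuring 0.99 Å at the path's product end and H2-O7 at 1.00 Å at the path's product end.

B: And the saddle point between them, in bond orders?

A: The bond orders are Wiberg's, computed with GFN2-xTB. The two forming bonds appear as O5-H6 with a bond order of 0.48 in the transition state and H2-O7 with a bond order of 0.19. The two breaking bonds appear as N2-H2 with a bond order of 0.70 and N6-H6 with a bond order of 0.39. The heavy-atom bonds complete the picture: C3-O5 with a bond order of 1.12, C3-N2 with a bond order of 0.81 and O7-C4 with a bond order of 1.40.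

B: What are the lengths at that structure, beginning on the pyridone?

A: The optimised structure shows H2-O7 of length 1.48 Å at the transition state and N6-H6 at 1.32 Å in the transition structure.

B: Now the oxygen of the substrate.

A: Here the calculation finds O5-H6 at 1.17 Å in the transition state. The forecast of 1.08 Å for O5-H6 came out 0.09 Å too short.

B: And the nitrogen of the substrate?

A: The computed structure has an N2-H2 distance of 1.10 Å at the saddle point. The forecast of 1.22 Å for N2-H2 ended up 0.12 Å too long. The potential was fitted to ωB97M-V with def2-TZVPD. The energy of the saddle point was lowered by three tenths of a kcal/mol, a correction fitted to DFT on like steps. Zero-point energy is left out of the electronic energies, and a hydrogen moves in this step.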